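`CC(C)/[CH:2]=[CH:6]/[O:1][CH2:8]/[CH:4]=[CH:3]\C`

Two bonds carry this rearrangement: C2-C3 forms and O1-C8 breaks. The starting material `CC(C)/[CH:2]=[CH:6]/[O:1][CH2:8]/[CH:4]=[CH:3]\C` is a single chain in which O1 joins a vinylic carbon, C6, to an allylic methylene, C8. C2 bears an isopropyl group and C3 a methyl group. In the product `CC(C)[C@H:2]([C@H:3](C)[CH:4]=[CH2:8])[CH:6]=[O:1]` the drawn double bonds have all moved. C6-O1 rises to a double bond and so does C8-C4, giving an aldehyde at one end and a terminal vinyl group at the other. C2-C6 drops to a single bond, and C4-C3 drops to a single bond as well. The atoms O1, C6, C2, C3, C4 and C8 are linked in an unbroken sequence once the new bond is counted, so the reacting atoms close a ring of six at the transition state, and the optimised saddle point has it in a chair shape. C2 and C3 both become stereocentres in the same step.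

How high does this one saddle point lie? The question has no meaning until a convention is fixed, and the convention used for this case is stated once: what follows is electronic energy at ωB97M-V/def2-TZVP on geometries from B3LYP-D3(BJ)/def2-SVP in the gas phase wherever nothing else is named, with each barrier counted from the reactant at its lowest located minimum. Under it, the rearrangement has a barrier of 32.7 kcal/mol in electronic energy above the reactant at its lowest located minimum at ωB97M-V/def2-TZVP//B3LYP-D3(BJ)/def2-SVP in the gas phase.

From where else can the count begin? The reactant is a flexible chain, and the minimum reached by following the path back from the saddle point is a starting point of its own. Counted from there, the same saddle point shows a barrier of 31.2 kcal/mol in electronic energy above the minimum at the reactant end of the path at ωB97M-V/def2-TZVP//B3LYP-D3(BJ)/def2-SVP in the gas phase.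

What do other levels of theory give on the same geometries? In the single-point comparison, with the saddle point and the minima on both sides kept as optimised at B3LYP-D3(BJ)/def2-SVP, the barrier in electronic energy above the reactant at its lowest located minimum in the gas phase comes to 27.1 kcal/mol at B3LYP-D3(BJ)/def2-SVP, 31.5 kcal/mol at B3LYP/6-31G(d), 25.5 kcal/mol at B3LYP-D3(BJ)/6-31G(d), 33.6 kcal/mol at M06-2X/def2-TZVP and 32.7 kcal/mol at ωB97M-V/def2-TZVP. Each alternative can also be set against the level at which the geometries themselves were obtained. In one case, going from B3LYP-D3(BJ)/def2-SVP to B3LYP/6-31G(d)//B3LYP-D3(BJ)/def2-SVP, in electronic energy in the gas phase, raises the barrier, counted from the reactant at its lowest located minimum, by 4.5 kcal/mol. With the same basis set as that case, going from B3LYP-D3(BJ)/def2-SVP to B3LYP-D3(BJ)/6-31G(d)//B3LYP-D3(BJ)/def2-SVP, in electronic energy in the gas phase, lowers the barrier, counted from the reactant at its lowest located minimum, by 1.5 kcal/mol. Finally, going from B3LYP-D3(BJ)/def2-SVP to M06-2X/def2-TZVP//B3LYP-D3(BJ)/def2-SVP, in electronic energy in the gas phase, raises the barrier, counted from the reactant at its lowest located minimum, by 6.5 kcal/mol.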